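Student: What happens when the sulfur end of one partner meets the cyano group of the other?

Tutor: Start with the drawing, and take it one atom at a time. The reaction reads `FC(F)(F)[C:8]#[N+:7][S-:4].CS(=O)(=O)[C:3]#[N:5]>>CS(=O)(=O)[c:3]1[s:4][n:7][c:8](C(F)(F)F)[n:5]1`. In the first partner, `FC(F)(F)[C:8]#[N+:7][S-:4]`, a trifluoromethyl group sits on C8. C8 is triple-bonded to N7, and N7 carries a formal positive charge. S4 is bonded to N7, stands at the end of the partner and carries a formal negative charge. In the second partner, `CS(=O)(=O)[C:3]#[N:5]`, a methylsulfonyl group sits on C3, and C3 is triple-bonded to N5. N5 ends the cyano group, and C3 is its one neighbour.

Now the right-hand side, `CS(=O)(=O)[c:3]1[s:4][n:7][c:8](C(F)(F)F)[n:5]1`. Its ring has five atoms: C3, S4, N7, C8 and N5, in that order around the ring. Count what each partner gives to the ring: three atoms from the first, S4, N7 and C8, and two from the second, C3 and N5. The methylsulfonyl group stays on C3, and the trifluoromethyl group stays on C8. Two bonds form, C8-N5 and S4-C3.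

As drawn, from left to right, this step is a 1,3-dipolar cycloaddition of a nitrile sulfide to a nitrile.

With the atoms named, we can walk along the path from the reactant end. Barriers are counted from the complex of the two partners; unless something else is named they are given in electronic energy, in the gas phase, at B3LYP-D3(BJ)/def2-SVP. Charges are IAO charges and bond orders are Wiberg bond orders in the IAO basis. Look at the two pairs that must meet, C8 with N5 and S4 with C3. 1% into the stretch of the path in which the bonds change, the electronic energy at B3LYP-D3(BJ)/def2-SVP in the gas phase stands at 2.3 kcal/mol above the complex of the two partners; C8-N5 is 2.58 Å long (bond order 0.06), S4-C3 is 2.80 Å long (0.11).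

Where does the transition state lie? The transition state lies at 26% of the stretch of the path in which the bonds change.

How high is that point? The climb comes out as a barrier in electronic energy above the complex of the two partners at B3LYP-D3(BJ)/def2-SVP in the gas phase that comes to 3.7 kcal/mol. Beside it stands a barrier in electronic energy above the complex of the two partners at ωB97M-V/def2-TZVP//B3LYP-D3(BJ)/def2-SVP in the gas phase that comes to 5.2 kcal/mol.

How far have the two forming bonds come there? The two forming bonds have made 16% of their change in bond order at the transition state, on average: by that measure (under 40% early, over 60% late) it is early; where it lies on the way, in per cent of the stretch, is another measure.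

The path has a single stage.

Return now to C8-N5 and S4-C3. 98% into the stretch of the path in which the bonds change, the electronic energy at B3LYP-D3(BJ)/def2-SVP in the gas phase stands at 49.4 kcal/mol below the complex of the two partners; C8-N5 is 1.41 Å long (bond order 1.19), S4-C3 is 1.84 Å long (1.10).

The point at 98% of that stretch is not the path's end: its energy stands 11.0 kcal/mol above the minimum at the product end of the path. The step comes with a reaction energy in electronic energy between the minima at the two ends of the path at B3LYP-D3(BJ)/def2-SVP in the gas phase that comes to -60.4 kcal/mol. B3LYP-D3(BJ)/def2-SVP puts this step's reaction energy too high: on the same geometries ωB97M-V/def2-TZVP gives -68.9 kcal/mol.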